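Student: How high is the barrier for this fragmentation, and what does its transition state look like?

Begin with what the forecaster could see, and what not. It had the drawn structures, the list of bonds that change, and the method. It had no computed number at all. The reactant is `[H]/N=C(/N)CC(C)(N)N`, with its reacting atoms marked as `[H]/N=[C:3](/N)[CH2:5][C:7](C)(N)[NH2:8]`. C3 is the amidine carbon, joined to the methylene carbon C5. C5 is joined to C7, a carbon that bears a methyl group and two amino groups, and N8 is one of these two nitrogens. In the step C3-N8 forms, C5-C3 breaks and C7-N8 breaks. The products are `[CH2:5]=[C:7](C)N` and `N=[C:3](N)[NH2:8]`. The reacting atoms C3, C5, C7 and N8 form a ring of four atoms at the transition state.

From that ring the forecaster reasoned that orbital overlap would be poor and that the barrier should be high. It thought that several features would soften this. C3 already carries two nitrogens, and the forecaster judged that it should readily accept the lone pair of N8. The forecaster expected a thermodynamic pull from the third nitrogen that C3 acquires. The amino group that stays on C7 was thought to support positive character there while N8 departs. The forecaster concluded that the barrier should lie above ordinary pericyclic values but below that of an all-hydrocarbon shift of the same kind. For the geometry it pictured a new bond to N8 that would still be long, and a carbon-carbon bond that would already be clearly stretched. It guessed that the transition state would stand centrally between the two ends of the path.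

Now to the calculation, geometry to begin with. The new bond ends as C3-N8 at 1.39 Å at the product end of the path, and the saddle point has C3-N8 at 1.62 Å at the transition state. The forecast of 2.00 Å for C3-N8 came out 0.38 Å too long. The carbon-carbon bond starts as C5-C3 at 1.52 Å at the reactant end of the path, and the optimised saddle point shows C5-C3 at 1.61 Å at the transition state. On that distance, the forecast of 2.15 Å for C5-C3 came out 0.54 Å too long. The third bond goes from C7-N8 at 1.47 Å at the reactant end of the path to C7-N8 at 2.10 Å at the transition state.

How far has each bond come? A word on the measure: the bond orders are of Wiberg's kind, in the IAO basis and the charges are IAO charges, at B3LYP-D3(BJ)/def2-SVP. By this measure C3-N8 has covered 64% of the way to its product bond order at the transition state, and C7-N8 has covered 65% of the way to its product bond order. For the remaining bond, C5-C3 has covered 15% of the way to its product bond order. On average the three forming and breaking bonds stand at 48% of their change in bond order. As for the place of the saddle point on the path, the blind forecast that the transition state would be central holds: the transition state is central.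

That leaves your question about the height. The convention comes before the number: barriers are counted from the minimum at the reactant end of the path; unless something else is named they are given in electronic energy, in the gas phase, at ωB97M-V/def2-TZVP//B3LYP-D3(BJ)/def2-SVP. The products lie at a 6.3 kcal/mol reaction energy in electronic energy between the minima at the two ends of the path at ωB97M-V/def2-TZVP//B3LYP-D3(BJ)/def2-SVP in the gas phase. The climb to the four-membered ring amounts to a barrier in electronic energy above the minimum at the reactant end of the path at ωB97M-V/def2-TZVP//B3LYP-D3(BJ)/def2-SVP in the gas phase that comes to 66.2 kcal/mol. The blind forecast of 46.0 kcal/mol for the barrier in electronic energy above the minimum at the reactant end of the path at ωB97M-V/def2-TZVP//B3LYP-D3(BJ)/def2-SVP in the gas phase came out 20.2 kcal/mol too low.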